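`C[C@H]1N[C@H]1[C@H:6]1C[NH:4]1`

The bond to be made is N4-H6 and the bond to be broken is C6-H6, and you can find both in the reaction as drawn: `C[C@H]1N[C@H]1[C@H:6]1C[NH:4]1>>C[C@H]1N[C@H]1[C-:6]1C[NH2+:4]1`. The steps classed with this one are steps that start from one molecule, taken from two public data sets and computed anew; they share one pattern of bonds with it: a hydrogen-nitrogen bond forms and a carbon-hydrogen bond breaks. The sorting looks at the changing bonds and at which of them share an atom, at nothing beyond in the molecule; the members hold up to 9 non-hydrogen atoms.

What is the reactant? You are looking at one molecule with two three-membered rings, each built from two carbons and one nitrogen, and a single carbon-carbon bond links the two rings. One ring carries a methyl group on one of its carbons, and its other carbon is the link to C6. Where do the changes sit? They sit in the second ring, which holds C6, N4 and a methylene carbon. C6 is bonded to N4, to that methylene carbon, to the linking carbon of the methyl-bearing ring, and to H6. N4 is bonded to C6, to the methylene carbon and to one hydrogen, and it carries no charge as drawn. How far does H6 have to go in terms of bonds? It leaves C6 for N4, the atom right beside it. What is new in the product? N4 now carries two hydrogens, the former H6 among them, and a formal positive charge, while C6 bears no hydrogen and a formal negative charge.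

Gas phase, electronic energies, barriers from the minimum at the reactant end of the path; the geometries come from B3LYP-D3(BJ)/def2-SVP. This step's barrier reads 70.2 kcal/mol at M06-2X/def2-TZVP and 68.0 kcal/mol at ωB97M-V/def2-TZVP, a move by -2.2 kcal/mol. Of its class 223 steps are computed alike: for them that move has a median of -1.2 kcal/mol, and eight of ten lie between -2.5 kcal/mol and 0.0 kcal/mol: this step lies inside that span. Here the allowance outweighs the class's median move, -1.2 kcal/mol; take the barrier at M06-2X/def2-TZVP of a next step computed alike and add the median of its class; the barrier at ωB97M-V/def2-TZVP should lie within 1.3 kcal/mol of that: of the steps counted, eight of ten or more bear that out. With nothing added this step's barriers at M06-2X/def2-TZVP and at ωB97M-V/def2-TZVP lie 2.2 kcal/mol apart; the sum with the median, 69.0 kcal/mol, is 1.0 kcal/mol off, within the allowance. This step is one of the 223 steps counted.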